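The forecaster thought at once of the four-membered ring and of what would open it. The step as drawn is `O=[C:9]1[CH:5]=[C:8](Cl)[C@H:4]1Br>>O=[C:9]=[CH:5]/[C:8](Cl)=[CH:4]\Br`.

The step drawn here, read from left to right, is an electrocyclic ring opening of a cyclobutenone to a vinylketene.

What can be read off the drawing? The ring holds C9, C5, C8 and C4. C9 carries the carbonyl oxygen, C8 the chlorine, and C4 the bromine and a hydrogen. C9-C4 breaks, and the ring is gone. C9-C5 rises to a double bond, C8-C4 rises to a double bond, and C5-C8 drops to a single bond. C9 ends up as the central carbon of the ketene.

Which way would C4 turn? The forecaster reasoned that the bromine would swing inward toward the ketene and that the hydrogen would swing outward. It reasoned that filled lone pairs on the breaking carbon should prefer the outward path. The forecaster argued that the inward sense would be the disfavoured one and would raise the barrier noticeably. It also expected the inward bromine to be pushed against the ketene oxygen and C5 at the transition state.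

What might offset that? The forecaster thought that forming a conjugated ketene would tend to keep the barrier moderate. It assumed that the chlorine on C8 would have only a small effect. It reasoned that the carbon-bromine bond would weaken C9-C4 somewhat. The forecaster concluded that the barrier would still stand above that of an unsubstituted cyclobutenone.

And the transition state? The forecaster pictured C9-C4 there as stretched but still partly bonded. The forecaster judged that the inward bromine would not move the transition state out of the middle, so that it would be central.

The calculation takes up these questions in turn, and the balance of the two sides comes before them. Unless something else is named, an energy here is a free energy (harmonic, 1 atm) at PBE0-D3(BJ)/def2-TZVP on geometries from B3LYP-D3(BJ)/def2-SVP in the gas phase, and a barrier is counted from the reactant at its lowest located minimum. For the step as drawn, from `O=C1C=C(Cl)[C@H]1Br` to `O=C=C/C(Cl)=C\Br`, the calculation finds a reaction energy of -2.7 kcal/mol in free energy (harmonic, 1 atm) between the separate, relaxed molecules of the two sides at PBE0-D3(BJ)/def2-TZVP//B3LYP-D3(BJ)/def2-SVP in the gas phase.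

How high is the climb between them? The barrier in free energy (harmonic, 1 atm) above the reactant at its lowest located minimum in the gas phase, always with the saddle point and the minima on both sides as optimised at B3LYP-D3(BJ)/def2-SVP, comes to 27.0 kcal/mol at B3LYP-D3(BJ)/def2-SVP, 27.1 kcal/mol at B3LYP-D3(BJ)/6-31G(d), 30.2 kcal/mol at PBE0-D3(BJ)/def2-SVP, 30.2 kcal/mol at ωB97M-V/def2-TZVP and 28.9 kcal/mol at PBE0-D3(BJ)/def2-TZVP. The blind forecast of 33.0 kcal/mol for the barrier in free energy (harmonic, 1 atm) above the reactant at its lowest located minimum at PBE0-D3(BJ)/def2-TZVP//B3LYP-D3(BJ)/def2-SVP in the gas phase came out 4.1 kcal/mol too high.

What does a surrounding continuum do to that climb? Going from the gas phase to the SMD (solvation model based on density) continuum model of toluene at B3LYP-D3(BJ)/def2-SVP, in electronic energy, raises the barrier, counted from the reactant at its lowest located minimum, by 1.6 kcal/mol. Going from the gas phase to the SMD (solvation model based on density) continuum model of acetonitrile at B3LYP-D3(BJ)/def2-SVP, in electronic energy, raises the barrier, counted from the reactant at its lowest located minimum, by 2.4 kcal/mol.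

Now the bond that breaks. Along the path, the optimised structures take it from a C9-C4 distance of 1.57 Å at the reactant end of the path to a C9-C4 distance of 2.17 Å at the transition state. The forecast of 2.12 Å for C9-C4 came out 0.05 Å too short, which counts as a hit.

Where does the charge go, at the two ends of that bond? First a word on the terms: the bond orders are of Wiberg's kind, in the IAO basis and the charges are IAO charges, at B3LYP-D3(BJ)/def2-SVP. The carbonyl carbon runs from a charge of 0.38 e on C9 at the reactant end of the path to a charge of 0.43 e on C9 at the transition state. The carbon bearing the bromine runs from a charge of -0.21 e on C4 at the reactant end of the path to a charge of -0.32 e on C4 at the transition state.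

How far have the four bonds come at the saddle point? The computed structure has a C9-C4 bond order of 0.37, a C9-C5 bond order of 1.32 and a C8-C4 bond order of 1.32. Beside these stands a C5-C8 bond order of 1.39. C9-C4 has covered 62% of the way to its product bond order. The blind forecast that the transition state would be central does not hold: the transition state is late.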